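`Cl/[CH:6]=[CH:9]/[CH:1]=[CH2:5].C/[CH:8]=[CH:4]/C#N`

Six atoms form the ring in which the bonds change: C5, C1, C9 and C6 from the diene, C4 and C8 from the partner that carries the cyano group. Two bonds form, C5-C4 and C6-C8. C1-C9 rises to a double bond, while C5-C1, C9-C6 and C4-C8 each drops to a single bond. Drawn out, the chloro member is `Cl/[CH:6]=[CH:9]/[CH:1]=[CH2:5].C/[CH:8]=[CH:4]/C#N>>C[C@H:8]1[C@@H:6](Cl)[CH:9]=[CH:1][CH2:5][C@@H:4]1C#N` and the methoxy member is `CO/[CH:6]=[CH:9]/[CH:1]=[CH2:5].C/[CH:8]=[CH:4]/C#N>>CO[C@@H:6]1[CH:9]=[CH:1][CH2:5][C@@H:4](C#N)[C@@H:8]1C`.

The two reactions differ in one group, and it stands on C6, an atom that gains a bond. C6 is one end of the new bond C6-C8. What has to be known? How high is the barrier with each group in place? Does the change show in the bond at C6? Does it reach C5-C4, at the other end of the diene?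

The barrier comes first, and a height needs its terms: barriers are counted from the separated molecules; unless something else is named they are given in electronic energy, in the gas phase, at ωB97M-V/def2-TZVP//B3LYP-D3(BJ)/def2-SVP. With the group on C6 exchanged, the calculation finds that from the methoxy member to the chloro member the barrier in electronic energy above the separated molecules at ωB97M-V/def2-TZVP//B3LYP-D3(BJ)/def2-SVP in the gas phase goes down by 1.6 kcal/mol, from 21.8 kcal/mol to 20.2 kcal/mol.

A gap between two barriers is one number, and a sceptic wants the structures too. The changed group stands on C6. The bond to ask about next is C6-C8. What has to be known about it is its length, its progress, and how evenly the two new bonds change. Progress needs a measure: by bond order is meant the Wiberg bond order in the IAO basis, at B3LYP-D3(BJ)/def2-SVP. The two members are about the same in the C6-C8 distance, the mean share of their change in bond order that the two forming bonds have made and the synchronicity, all at the transition state.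

How do the two new bonds stand in each optimised structure? C5-C4 at the transition state of the chloro member, 2.32 Å, is longer than C6-C8, 2.16 Å. And with the methoxy group on C6? C5-C4 at the transition state of the methoxy member, 2.28 Å, is longer than C6-C8, 2.18 Å.

That leaves the other new bond. C5 lies at the opposite end of the diene from C6, with C1 and C9 between them, and C4 carries the cyano group. Does the bond at this end register what was done at C6? C5-C4 at the transition state of the chloro member, 2.32 Å, is longer than that bond at the transition state of the methoxy member, 2.28 Å.

Where on the path do these saddle points stand? The transition state is early in both members.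

Where does each step end? Each product is a six-membered ring with its double bond at C1-C9, the varied group on C6, a methyl group on C8 and the cyano group on C4. How do the two ends compare? The reaction energy in electronic energy between the separate, relaxed molecules of the two sides at ωB97M-V/def2-TZVP//B3LYP-D3(BJ)/def2-SVP in the gas phase for the methoxy member, -40.9 kcal/mol, is higher than that for the chloro member, -44.6 kcal/mol.

One question remains: what do the barriers look like at the level used for the geometries? The barrier in electronic energy above the separated molecules at B3LYP-D3(BJ)/def2-SVP in the gas phase for the methoxy member, 16.0 kcal/mol, is higher than that for the chloro member, 14.0 kcal/mol.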